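`[NH:1]([c:4]1c2c(nc(cc2)C(F)(F)F)oc1C(=O)NNC(=O)CCl)[C:5]([CH2:2][Cl:7])=[O:3]`

Beside the moving bond sit a chloroacetyl group and a fused ring system. C5 carries O3 and the chloromethyl arm C2-Cl7. N1 carries H1 and the ring carbon C4, which belongs to a furan fused to a pyridine. The pyridine ring holds a trifluoromethyl group. The neighbouring furan carbon carries a hydrazide chain that ends in another chloroacetyl group. Here is the whole molecule: `[NH:1]([c:4]1c2c(nc(cc2)C(F)(F)F)oc1C(=O)NNC(=O)CCl)[C:5]([CH2:2][Cl:7])=[O:3]` The moving part is C5-N1. What happens here is a rotation around the carbon-nitrogen bond of an N-aryl amide. In the form it leaves C4 stands on the side of O3, and in the form it reaches H1 does. I need numbers for this turn. A neural network potential named OrbMol v2 provided energies and structures.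

The forecaster saw a note on the starting form, the drawing and the kind of step, and no number. It reasoned that turning about C5-N1 had to break the donation of the N1 lone pair into the C5-O3 carbonyl, and that H1 began held by the neighbouring hydrazide oxygen. The end form, it thought, pressed the fused ring against the chloromethyl group, worsened the dipoles, lost a supposed contact between Cl7 and H1 and weakened that hydrogen bond, and it placed that form above the start. It likened the barrier to that of an anilide: the electron-poor ring competed only weakly for the lone pair (a mistaken premise, since being electron-poor makes a ring compete more strongly), the electron-withdrawing chloroacetyl group strengthened amide resonance, and crowding beside the ring and loss of the hydrogen bond added to the cost. At the saddle it pictured a pyramidal nitrogen with the resonance gone, and it took C5-N1 to stretch accordingly.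

Time for the calculation. OrbMol v2 stands in for ωB97M-V in def2-TZVPD. I follow the torsions first. The dihedral angle O3-C5-N1-C4 runs from about 0° through -70° at the transition state to about 175°. At the transition state the torsion O3-C5-N1-H1 comes to 65°; it is about 170° in the form it leaves and about 15° in the form it reaches. At the saddle point both groups on N1 lean toward O3, one on each face of the carbonyl plane. The stretch comes next. C5-N1 passes from 1.37 Å through 1.44 Å in the transition structure to 1.38 Å. The guess of 1.44 Å for the axis at the saddle point met the computed value. Then the nitrogen and its neighbours. The sum of the three bond angles at N1 reads about 345° at the transition state, against 359° in the form it leaves and 356° in the form it reaches. At the transition state C5-O3 is 1.19 Å; it is 1.21 Å in the form it leaves and 1.21 Å in the form it reaches. At the saddle point C5-C2 measures 1.51 Å; it is 1.52 Å in the form it leaves and 1.52 Å in the form it reaches. I look beyond the axis. The group joined through C4-N1 turns as well. C5-C2 turns as well on the way. The torsion N1-C5-C2-Cl7 is about 165° in the form it leaves, -171° in the transition structure and about -115° in the form it reaches. Cl7 thus starts turned away from H1, so the forecaster was wrong to suppose a contact between them in this starting form. On to the energies. Counting starts at the first minimum, with gas-phase electronic energy. The path crosses a 15.4 kcal/mol barrier. The path started from a single starting conformer. The end lies 5.9 kcal/mol above the start. I also read off a barrier of 9.5 kcal/mol for the way back. The verdicts remain. On the barrier the forecaster offered 19.0 kcal/mol, which is 3.6 kcal/mol too high. On the end minus the start the forecaster said 5.0 kcal/mol, which is 0.9 kcal/mol too low. My last note concerns coverage. Only one of the two paths over the top was followed.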